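`C[C@H:6](c1ccoc1)[c:2]1[n:9][o:7][c:4](=O)[o:1]1`

Made and broken: C6-N9 forms, and C6-C2, N9-O7 and C4-O1 break. C2-O1 rises to a double bond, and O7-C4 rises to a double bond as well. The whole change, labels on the reacting atoms, is `C[C@H:6](c1ccoc1)[c:2]1[n:9][o:7][c:4](=O)[o:1]1>>C[C@H:6](c1ccoc1)[N:9]=[C:2]=[O:1].O=[C:4]=[O:7]`.

Now the molecule these bonds belong to. The reactant is `C[C@H](c1ccoc1)c1noc(=O)o1`, or with its labels `C[C@H:6](c1ccoc1)[c:2]1[n:9][o:7][c:4](=O)[o:1]1`. Its ring has five atoms: two carbons, two oxygens and one nitrogen. Going round the ring: C2 is bound to N9, N9 to O7, O7 to C4, C4 to O1, and O1 back to C2. C4 also carries a carbonyl oxygen outside the ring, an atom with no label. The ring has one substituent, and it stands on C2: a carbon, C6.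

C6 is a stereocentre. It carries a methyl group, a hydrogen and a furan ring, and the furan is bound through a carbon that is not adjacent to its oxygen. So the furan ring sits one atom away from the five-membered ring, and C6 is the atom next to the reacting ring atoms.

Two molecules come out. One is the isocyanate `C[C@@H:6]([N:9]=[C:2]=[O:1])c1ccoc1`, with the chain C6, N9, C2, O1. The other is carbon dioxide, `O=[C:4]=[O:7]`. Of the old ring atoms, N9, C2 and O1 end up in the isocyanate group, and O7 and C4 end up in carbon dioxide, along with the carbonyl oxygen from C4. The methyl group, the hydrogen and the furan ring all stay on C6, which in the product stands on nitrogen.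

For this reaction's class there is a card, counted over 32 reactions that we computed ourselves; as drawn, each is a loss of carbon dioxide from a dioxazolone to an isocyanate (the Lossen type), and each has a path that joins its two ends; all of them start from a 1,4,2-dioxazol-5-one whose group at position 3 is bound through a saturated carbon or is a 2-bromophenyl, 2-furyl, oxazol-2-yl or pyridin-3-yl group, and have 7 to 13 non-hydrogen atoms in all; this reaction, of which the same holds, is not among them. A barrier counts from the minimum at the reactant end of the path; all energies are electronic, at ωB97M-V/def2-TZVP//B3LYP-D3(BJ)/def2-SVP in the gas phase. The card's median barrier, 42.3 kcal/mol, serves as the estimate for this reaction; eight of ten of the card's barriers lie between 41.5 kcal/mol and 43.8 kcal/mol. How far such an estimate carries, the members show: left out in turn and given the median of the others, they are missed by 1.2 kcal/mol on the mean; for 88% of them the estimate lies within two kcal/mol. This reaction's barrier from the calculation itself is 40.5 kcal/mol. Against the card's middle eight tenths this barrier lies under the span's lower end. The estimate is 1.8 kcal/mol too high; this miss is larger than the card's mean error, 1.2 kcal/mol. At the saddle point, for C6-N9 eight of ten of the card's reactions have 2.16 Å to 2.29 Å; their median, the estimate, is 2.21 Å, and the calculation gives 2.24 Å, 0.03 Å from it; for C6-C2 eight of ten of the card's reactions have 1.53 Å to 1.62 Å; their median, the estimate, is 1.57 Å, and the calculation gives 1.58 Å, 0.01 Å from it; for N9-O7 eight of ten of the card's reactions have 1.92 Å to 1.96 Å; their median, the estimate, is 1.93 Å, and the calculation gives 1.93 Å, 0.00 Å from it; for C4-O1 eight of ten of the card's reactions have 2.15 Å to 2.25 Å; their median, the estimate, is 2.19 Å, and the calculation gives 2.13 Å, 0.06 Å from it. By how far its bonds have changed, this is a central transition state.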